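Start with what hangs on the reacting atoms. The first partner, `C=C/[CH:9]=[N+:8](/C)[O-:7]`, carries a vinyl group on C9, a methyl group on N8 and a formal positive charge there, with the negative charge on O7. The second partner, `COC[C:6]#[CH:1]`, is an alkyne. C1 is its open end and bears only a hydrogen, while C6 bears the methoxymethyl group. The product `C=C[C@@H:9]1[N:8](C)[O:7][CH:1]=[C:6]1COC` is a five-membered ring holding one nitrogen and one oxygen next to each other.

Two bonds form. C9-C6 closes the ring on the carbon side, and O7-C1 is the new bond on the oxygen side. C9-N8 drops to a single bond, and the triple bond C6-C1 is drawn as a double bond in the product. In the ring, the vinyl group on C9 and the methoxymethyl group on C6 end up on neighbouring carbons. At the transition state the reacting atoms form a ring of five atoms.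

What is open? How high is the climb? Where on the way does the top lie? Does the oxygen end or the carbon end of the first partner close its bond sooner, or is there nothing between them? Is there a stop on the way?

Some conventions come before any number. For the energies, unless something else is named, an energy here is an electronic energy at B3LYP-D3(BJ)/def2-SVP in the gas phase, and a barrier is counted from the complex of the two partners. As for the measures of bonding, the bond orders are of Wiberg's kind, in the IAO basis and the charges are IAO charges.

Now walk the path from the reactant end, watching the two gaps between the partners. In the calculation, at 2% of the stretch of the path in which the bonds change the electronic energy at B3LYP-D3(BJ)/def2-SVP in the gas phase is 6.8 kcal/mol above the complex of the two partners, with C9-C6 at 2.71 Å (bond order 0.05), O7-C1 at 2.40 Å (0.08).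

The next thing to look for is the top of the hill. The computed path shows that the transition state lies at 43% of the stretch of the path in which the bonds change, and judged by how far the bond changes have come, the transition state is early. How do the two new bonds compare there? The bond orders say that at the transition state, O7-C1 and C9-C6 are about equally far along. Beyond the top, each bond has its own midpoint: C9-C6 is half changed at 56% of the stretch of the path in which the bonds change, and O7-C1 is half changed at 54% of that stretch. On the question of a stop, the path runs in one stage.

Carry on toward the product side and look again at the same two contacts. There, at 76% of the stretch of the path in which the bonds change the electronic energy at B3LYP-D3(BJ)/def2-SVP in the gas phase is 3.7 kcal/mol below the complex of the two partners, with C9-C6 at 1.86 Å (bond order 0.74), O7-C1 at 1.62 Å (0.83).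

That leaves the height of the hill. The path's own top corresponds to a 16.0 kcal/mol barrier in electronic energy above the complex of the two partners at B3LYP-D3(BJ)/def2-SVP in the gas phase. A second energy evaluation on the same geometries yields an 18.4 kcal/mol barrier in electronic energy above the complex of the two partners at ωB97M-V/def2-TZVP//B3LYP-D3(BJ)/def2-SVP in the gas phase.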